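`C=C[C:4]([CH:5]=[CH2:6])=[O:1].c1ccc(S[CH:2]=[CH2:3])cc1`

Two bonds have to be made, C6-C3 and O1-C2, in the step `C=C[C:4]([CH:5]=[CH2:6])=[O:1].c1ccc(S[CH:2]=[CH2:3])cc1>>C=C[C:4]1=[CH:5][CH2:6][CH2:3][C@@H:2](Sc2ccccc2)[O:1]1`. No bond has to be broken outright. The others change their order in the drawing: C4-O1 drops to a single bond, C6-C5 drops to a single bond, C3-C2 drops to a single bond, and C5-C4 rises to a double bond.

The ketone `C=C[C:4](=[O:1])[CH:5]=[CH2:6]` has C4 double-bonded to O1 and carries two vinyl groups on C4. One of them holds C5 and C6, and the chain O1, C4, C5, C6 is the heterodiene. In the partner `[CH2:3]=[CH:2]Sc1ccccc1`, C2 and C3 are the alkene: C2 bears the phenylthio group through sulfur, and C3 is the methylene end. C6 meets C3 and O1 meets C2, so a ring of six atoms closes, holding O1, C2, C3, C6, C5 and C4. In the product `C=C[C:4]1=[CH:5][CH2:6][CH2:3][C@@H:2](Sc2ccccc2)[O:1]1`, C6 and C3 are neighbouring methylene groups, C2 bears both O1 and the sulfur, and the second vinyl group is still on C4. As drawn, from left to right, this step is a hetero-Diels-Alder reaction of a heterodiene with an alkene.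

The path starts at the reactant end. Unless something else is named, an energy here is an electronic energy at B3LYP-D3(BJ)/def2-SVP in the gas phase and a barrier is counted from the complex of the two partners. This step's numbers are for its exo transition state. By bond order is meant the Wiberg bond order in the IAO basis. The atoms to look at are C6 and C3 on one side of the ring, then O1 and C2 on the other. 1% into the stretch of the path in which the bonds change, the electronic energy at B3LYP-D3(BJ)/def2-SVP in the gas phase stands at 9.0 kcal/mol above the complex of the two partners; C6-C3 is 2.56 Å long (bond order 0.08), O1-C2 is 2.73 Å long (0.03).

Where does the transition state lie? The transition state comes at 34% of the stretch of the path in which the bonds change.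

How high does it stand? The calculation gives an 18.8 kcal/mol barrier above the complex of the two partners, in electronic energy at B3LYP-D3(BJ)/def2-SVP in the gas phase. A second evaluation gives a 24.2 kcal/mol barrier above the complex of the two partners, in electronic energy at ωB97M-V/def2-TZVP//B3LYP-D3(BJ)/def2-SVP in the gas phase.

How far have the two forming bonds come at that saddle point? Early or late is judged here by the bond orders: on average the two forming bonds have come 34% of their way at the transition state (early under 40%, late over 60%), which makes it early; the place on the way, in per cent of the stretch, is a second measure.

Which of the two new bonds has come further there? At the transition state, O1-C2 is less advanced than C6-C3.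

Do C6-C3 and O1-C2 change together or one after the other? Along the path C6-C3 changes before O1-C2. C6-C3 is half changed at 33% of the stretch of the path in which the bonds change, and O1-C2 is half changed at 67% of that stretch. The path has a single stage.

The atoms to look at now are the same two pairs, C6 with C3 and O1 with C2. 99% into the stretch of the path in which the bonds change, the electronic energy at B3LYP-D3(BJ)/def2-SVP in the gas phase stands at 11.1 kcal/mol below the complex of the two partners; C6-C3 is 1.54 Å long (bond order 0.99), O1-C2 is 1.52 Å long (0.87).

The path goes on beyond the point at 99% of that stretch: the energy there is still 16.0 kcal/mol above the minimum at the product end of the path. The step comes out with a -27.1 kcal/mol reaction energy between the minima at the two ends of the path, in electronic energy at B3LYP-D3(BJ)/def2-SVP in the gas phase.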